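`CS(=O)(=O)[N:2]=[N+:5]=[N-:8].Brc1ccc([C:3]#[CH:6])cc1>>CS(=O)(=O)[n:2]1[n:5][n:8][cH:6][c:3]1-c1ccc(Br)cc1`

`C[N:2]=[N+:5]=[N-:8].Brc1ccc([C:3]#[CH:6])cc1>>C[n:2]1[n:5][n:8][cH:6][c:3]1-c1ccc(Br)cc1`

The two reactions shown share their class: either one, taken from left to right as drawn, is a 1,3-dipolar cycloaddition of an azide to an alkyne.

A single group separates the two reactions: the methylsulfonyl member has a methylsulfonyl group on N2 where the methyl member has a methyl group. On the left-hand side of each reaction stand two separate molecules. One is an azide, its nitrogen chain running N2, N5, N8, with N5 drawn with a positive formal charge and N8 with a negative one. The other is an alkyne with a triple bond between C3 and C6; C6 carries a hydrogen, and C3 carries a benzene ring with bromine at the opposite ring position. On the right-hand side stands one molecule, with a five-membered ring of N2, N5, N8, C6 and C3. For both members the right-hand side has two new bonds, N2-C3 and N8-C6. Gone from it are the triple bond between C3 and C6, the cumulated double bonds of the nitrogen chain and the formal charges on N5 and N8. In the methylsulfonyl member the sulfur atom of the group is bonded to N2; in the methyl member the carbon atom of the group is. On the left-hand side the group stands on an atom whose bonds change, at the end of the azide chain. On the right-hand side it stands on the ring atom N2, with C3 and its bromine-carrying benzene ring as neighbour.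

Gas phase and electronic energy are common to the four reaction energies; the structures of reactants and products were optimised once, at B3LYP-D3(BJ)/def2-SVP, and both levels use them; both reaction energies are defined alike: the difference between the separate, relaxed molecules of the two sides, with the left-hand side subtracted; lower means further towards the negative; at 1.0 kcal/mol or less apart, two reaction energies are too close to call.

At B3LYP-D3(BJ)/def2-SVP the methylsulfonyl member shows a reaction energy of -66.9 kcal/mol, the methyl member one of -73.8 kcal/mol; the difference comes to 6.9 kcal/mol, and the lower value belongs to the methyl member.

At ωB97M-V/def2-TZVP the reaction energy of the methylsulfonyl member is -63.4 kcal/mol and that of the methyl member -74.2 kcal/mol: a difference of 10.8 kcal/mol, and the methyl member lies lower.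

The difference, the methyl member's reaction energy less the methylsulfonyl member's, is what a formal exchange would cost or give: the methyl member's reaction forwards together with the methylsulfonyl member's backwards.

Putting ωB97M-V/def2-TZVP in place of B3LYP-D3(BJ)/def2-SVP shifts the methylsulfonyl member's reaction energy by +3.5 kcal/mol and the methyl member's by -0.4 kcal/mol; the difference reads -6.9 kcal/mol at B3LYP-D3(BJ)/def2-SVP and -10.8 kcal/mol at ωB97M-V/def2-TZVP and so changes by 3.9 kcal/mol.

From 504 reactions of this class 697 pairs were formed and counted: one reaction energy shifts by 0.6 kcal/mol and a pair's difference by 0.4 kcal/mol (median sizes); in eight pairs out of ten the difference changes by 0.8 kcal/mol at most; for the 438 pairs that can be ranked at B3LYP-D3(BJ)/def2-SVP, the ranking at ωB97M-V/def2-TZVP is the same in 398, reversed in none and too close to call in 40; this pair was itself counted for the class.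

In the case of one more pair from this class, take the difference at ωB97M-V/def2-TZVP to be its value at B3LYP-D3(BJ)/def2-SVP: within 0.8 kcal/mol of that value eight times out of ten; the lower member stays the lower in 398 of 438 pairs that can be ranked; one reaction energy alone shifts by 0.6 kcal/mol in the median, more than the 0.4 kcal/mol of a difference but short of double; agreement between the two settings is counted; the accuracy of either level is a separate matter.

This pair: a change of 3.9 kcal/mol in the difference, outside the 0.8 kcal/mol that covers eight pairs in ten; and the methyl member keeps the lower reaction energy from B3LYP-D3(BJ)/def2-SVP to ωB97M-V/def2-TZVP.

How often such an estimate holds was counted on some computed cases of the class; for further cases it may hold less often.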